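The reactant `C[B:5](C)[C@@H:9]1[CH:8]=[CH:2][CH:3]=[C:6]1C(F)(F)F` carries a dimethylboryl group on C9 and a trifluoromethyl group on C6. The ring has five members and holds two double bonds, one between C8 and C2 and one between C3 and C6. C9 also bears one hydrogen and is the one ring carbon with four single bonds. Its ring neighbours are C6, which bears the trifluoromethyl group, and C8, which bears a hydrogen. The boron atom therefore stands on a carbon flanked by a substituted and an unsubstituted alkene carbon.

The product is `C[B:5](C)[C@H:8]1[CH:9]=[C:6](C(F)(F)F)[CH:3]=[CH:2]1`. It has the same five-membered ring and the same two substituents, but boron now stands on C8, and C8 has become the ring carbon with four single bonds. The trifluoromethyl group has stayed on C6, and C9 now stands between C6 and the boron-bearing carbon. The two structures are neutral isomers, and one boron atom changes its place on the ring. The ring keeps two double bonds, but they now lie between C9 and C6 and between C2 and C3. Along the chain C9, C6, C3, C2, C8, the drawn sequence single, double, single, double becomes double, single, double, single. Boron thus leaves one end of this chain and arrives at the other end, in one step. How high is the barrier between these two isomers?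

Each number in a solvent rests on single points at the gas-phase geometries, in electronic energy at B3LYP-D3(BJ)/def2-SVP, and is set against the gas phase; the barrier is counted from the minimum at the reactant end of the path; up to 0.5 kcal/mol counts as about the same. For this migration of boron the calculation finds a barrier of 6.6 kcal/mol in the gas phase. The conductor-like model lowers the barrier by 0.2 kcal/mol in acetonitrile and lowers it by 0.1 kcal/mol in toluene: both count as about the same as in the gas phase. SMD lowers the barrier by 0.2 kcal/mol in acetonitrile and lowers it by 0.1 kcal/mol in toluene: both count as about the same as in the gas phase. Which of the two continuum models is used, the conductor-like one or SMD, moves the barrier by no more than 0.5 kcal/mol for either solvent. Charges are IAO charges. The labelled atoms are the boron atom B5 and the ring carbons C9, C8, C2, C3 and C6: B5-C8 forms, B5-C9 breaks, C9-C6 rises to a double bond, C2-C3 rises to a double bond, C8-C2 drops to a single bond, and C3-C6 drops to a single bond. At the transition state the labelled atoms bear about as much charge, signs aside, as at the reactant end of the path. Take 100 steps computed alike whose labelled atoms bear about as much charge, signs aside, at the transition state: acetonitrile in the conductor-like model lowers the barrier in 46 of them, leaves it about the same in 36 and raises it in 18; this step is among the 36 with about the same barrier; in SMD acetonitrile leaves this step's barrier about the same.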